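Notes to self, one group swapped on a diene. The phenylsulfonyl member as drawn: `O=S(=O)(c1ccccc1)/[CH:1]=[CH:8]/[CH:2]=[CH2:9].FC(F)[CH:5]=[O:6]>>O=S(=O)(c1ccccc1)[C@@H:1]1[CH:8]=[CH:2][CH2:9][C@@H:5](C(F)F)[O:6]1`. The diene chain runs C1, C8, C2, C9, with the phenylsulfonyl group on C1 and a methylene end at C9. The partner `[O:6]=[CH:5]C(F)F` brings its carbonyl, C5 and O6, with the difluoromethyl group on C5. The other member carries 2-furyl on C1, `[CH2:9]=[CH:2]/[CH:8]=[CH:1]/c1ccco1`, and nothing else changes. Two bonds form, C9-C5 and C1-O6, so a six-membered ring closes. C2-C8 rises to a double bond; C9-C2, C8-C1 and C5-O6 each drop to a single bond. The varied group stands directly on a reacting atom, one that takes a new bond to O6, and C9 at the other end of the chain carries no group at all.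

What does the swap do to the barrier? Does the change show at C1-O6, on the carbon that holds the group, or also at C9-C5 at the other end?

Before any energy: unless the sentence names something else, read every energy as electronic energy at ωB97M-V/def2-TZVP on geometries from B3LYP-D3(BJ)/def2-SVP in the gas phase and every barrier as measured from the separated molecules. Going from the 2-furyl member to the phenylsulfonyl member raises the barrier in electronic energy above the separated molecules at ωB97M-V/def2-TZVP//B3LYP-D3(BJ)/def2-SVP in the gas phase by 4.5 kcal/mol, from 17.1 kcal/mol to 21.6 kcal/mol.

Now the transition states. The calculation has each member pass an exo transition state, the reacting atoms forming a ring of six atoms. The group stands on C1. The next bond to ask about is C1-O6. In the optimised structures, C1-O6 at the transition state of the phenylsulfonyl member, 2.06 Å, is shorter than that bond at the transition state of the 2-furyl member, 2.26 Å. For how far each bond has come, by bond order is meant the Wiberg bond order in the IAO basis, at B3LYP-D3(BJ)/def2-SVP. On that measure, the share of its change in bond order that C1-O6 has made at the transition state of the phenylsulfonyl member, 33%, is larger than that at the transition state of the 2-furyl member, 23%.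

Then the other end of the chain, C9-C5. As computed, C9-C5 at the transition state of the 2-furyl member, 1.93 Å, is shorter than that bond at the transition state of the phenylsulfonyl member, 2.04 Å. In bond order, the share of its change in bond order that C9-C5 has made at the transition state of the 2-furyl member, 53%, is larger than that at the transition state of the phenylsulfonyl member, 47%. Setting the two new bonds side by side, at the transition state of the 2-furyl member, C9-C5 is further along than C1-O6. Placing each structure on its path, the transition state of the 2-furyl member is early, and the transition state of the phenylsulfonyl member is central.

Where does each path end? The rings are `O=S(=O)(c1ccccc1)[C@@H]1C=CC[C@@H](C(F)F)O1` and `FC(F)[C@H]1CC=C[C@H](c2ccco2)O1`. The reaction energy in electronic energy between the separate, relaxed molecules of the two sides at ωB97M-V/def2-TZVP//B3LYP-D3(BJ)/def2-SVP in the gas phase for the phenylsulfonyl member, -36.5 kcal/mol, is lower than that for the 2-furyl member, -30.6 kcal/mol.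

Does the C1-O6 distance at the transition state go along with the barrier here?

In this pair the lower barrier in electronic energy above the separated molecules at ωB97M-V/def2-TZVP//B3LYP-D3(BJ)/def2-SVP in the gas phase goes with the longer C1-O6 distance at the transition state.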